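`[RhH2+:4]<-1<-2(<-[CH:6](C[O:5]n3c4c(ccc(c4)C)nc3C=C)=[CH2:1]1)(<-[OH:7]C)<-[P:3](C)(C)CC[P:8]2(C)C`

Bonds change around H4 in `[RhH2+:4]<-1<-2(<-[CH:6](C[O:5]n3c4c(ccc(c4)C)nc3C=C)=[CH2:1]1)(<-[OH:7]C)<-[P:3](C)(C)CC[P:8]2(C)C>>[RhH+:4]<-1([C@@H:6](C[O:5]n2c(C=C)nc3ccc(cc32)C)[CH3:1])(<-[P:8](C)(C)CC[P:3]1(C)C)<-[OH:7]C`: C1-H4 forms while Rh4-H4 and Rh4-C1 turn into an agostic contact. The step is a hydride shift from a cationic rhodium dihydride to the end carbon of a bound alkene. An arrow shows a ligand atom that lends electrons to the metal, and arrows from neighbouring carbons stand together for one side-on hold. The source of structures and energies is a neural network potential, OrbMol v2. In the starting complex Rh4 carries bis(dimethylphosphino)ethane and methanol. Rh4 also bears a second hydride and the side-on alkene of C1 and C6. A methylene group on C6 leads to O5, which sits on a ring nitrogen of a benzimidazole carrying a vinyl group and a methyl group. At the start the alkene is already lined up with the bond from Rh4 to H4. The complex carries one positive charge overall, with no counterion. In the final form, C6 is an alkyl carbon on Rh4, and C1 has become a methyl group that includes the former H4.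

The forecaster had seen the structures, the kind of step and a remark on the starting form, and no number. It read the metal as holding two hydrides, electron-rich phosphorus donors and a weakly held methanol, and it took the positive charge to make the alkene a good acceptor of hydride. H4, already aligned with the alkene and lying opposite a strong donor, seemed labile, and the motion looked like a short shift within a tight ring of atoms, which pointed to a low barrier. Other features argued for a slightly higher one: the metal ended on substituted C6 as a branched alkyl, crowded against the methyl groups on phosphorus, and the oxygen-bearing side chain added polarity. Trading a metal-hydrogen bond and the alkene pi bond for a strong carbon-hydrogen bond and a metal-carbon sigma bond looked favourable. The strained and formally unsaturated product, only partly helped by an agostic or side-chain contact, promised only modest exothermicity. An early-to-middle saddle point suggested that the bond from Rh4 to H4 would stretch only modestly.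

The earlier and later steps of the cycle were not calculated. Geometry comes first, then energy. Rh4-H4 is 1.58 Å in the first minimum, 1.62 Å in the transition structure and 1.84 Å in the second minimum. For Rh4-H4 at the saddle point the guess was 1.68 Å, 0.06 Å too long. Rh4-C1 is 2.25 Å in the first minimum, 2.24 Å in the transition state and 2.31 Å in the second minimum. In the second minimum C1-H4 reads 1.19 Å. No length is given for C1-H4 at the saddle point, where the method is less sure. At the end H4 and C1 are held by Rh4 in an agostic contact, which the drawing leaves out. C6-C1 comes to 1.42 Å at the transition state, against 1.38 Å in the first minimum and 1.49 Å in the second minimum. In the first minimum the angle Rh4-H4-C1 is 71°, at the saddle point about 90°, in the second minimum 97°. At the transition state Rh4-C6 is 2.16 Å, in the second minimum 2.08 Å. P3 and P8 are the ends of the chelate. Rh4-P3 comes to 2.33 Å at the transition state, against 2.36 Å in the first minimum and 2.24 Å in the second minimum. In the first minimum Rh4-P8 is 2.26 Å, at the saddle point 2.30 Å, in the second minimum 2.35 Å. H7 belongs to the methanol and O5 to the side chain. The contact H7···O5 is 2.0 Å at all three points. Forms with the ligands rearranged were not computed.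

OrbMol v2 imitates ωB97M-V/def2-TZVPD, and a small network taught at this level on similar steps corrected the electronic energies. Zero-point energy is missing from the electronic energies, and a hydrogen moves in this step. Gas-phase electronic energy is meant, measured from the starting minimum. The path crosses a saddle point 3.2 kcal/mol above the start. The path was followed from a single starting conformer. For the barrier the guess came to 7.0 kcal/mol, 3.8 kcal/mol too high. Counted from the start, the final form is 2.2 kcal/mol lower. The saddle point also sets an activation barrier of 5.4 kcal/mol for the way back. The guess of -6.0 kcal/mol for the end minus the start ended up 3.8 kcal/mol too low.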